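Which groups sit on the atoms that react? In `c1ccc([C:1]#[N+:7][N-:4][C:6](c2ccncc2)=[O:3])cc1>>c1ccc(-[c:1]2[o:3][c:6](-c3ccncc3)[n:4][n:7]2)cc1` a phenyl ring sits on C1, and a pyridine ring, bound through the carbon opposite its nitrogen, sits on C6. The step drawn here, read from left to right, is a ring closure of an N-acyl nitrile imine to a 1,3,4-oxadiazole.

What is the molecule on the left? Its reacting atoms form an open chain that runs C1, N7, N4, C6, O3. C1 is bound to N7 by a triple bond, and N7 bears a formal positive charge. N4 bears a formal negative charge and is joined to C6 by a single bond. C6 is the carbonyl carbon of the acyl group, with O3 as its doubly bound oxygen. The two formal charges cancel, and the molecule is neutral overall.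

What is the molecule on the right? It bears no formal charges. Its central ring has five members: two carbons, two nitrogens and one oxygen. Within that ring, O3 lies between C1 and C6, N7 is the other neighbour of C1, and N4 is the other neighbour of C6.

Which bonds are new, and which are gone? One bond forms: C1-O3, which closes the ring. None breaks. In a Kekulé drawing of the ring, C6-O3 drops to a single bond and N4-C6 rises to a double bond, while C1-N7, triple on the left, is drawn as a double bond.

What has changed at the two atoms of the new bond? C1 has two neighbours on the left and three on the right; O3 has one on the left and two on the right.

Only the level of the energy changes: the geometries are those of B3LYP-D3(BJ)/def2-SVP; electronic energies in the gas phase are used throughout; reaction energies are differences between the reactant and the product, each at its lowest located minimum. This step's reaction energy reads -31.6 kcal/mol at B3LYP-D3(BJ)/def2-SVP and -30.7 kcal/mol at B3LYP-D3(BJ)/def2-TZVP: the reaction energy shifts by +0.9 kcal/mol. Within the class, over 134 counted steps, shifts run from +0.1 kcal/mol to +1.4 kcal/mol in eight cases of ten, with a median of +0.9 kcal/mol; this step is among those counted and lies inside that span. On a further step of the class, add 0.9 kcal/mol to its reaction energy at B3LYP-D3(BJ)/def2-SVP to estimate the one at B3LYP-D3(BJ)/def2-TZVP; the margin is 0.8 kcal/mol, that span's farthest reach from its median; that margin is on the change of level alone. Worked on this step, -31.6 kcal/mol plus 0.9 kcal/mol makes -30.7 kcal/mol: the value at B3LYP-D3(BJ)/def2-TZVP, to the tenth. With the geometries unchanged, a better level, ωB97M-V/def2-TZVP, gives this step a reaction energy of -40.1 kcal/mol.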